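`[CH2:8]=[O+:1][O-:7].C[C:5](c1ccccc1)=[CH2:9]>>C[C@:5]1(c2ccccc2)[O:7][O:1][CH2:8][CH2:9]1`

`[CH2:8]=[O+:1][O-:7].CC(C)[C:5](C)=[CH2:9]>>CC(C)[C@:5]1(C)[O:7][O:1][CH2:8][CH2:9]1`

Taken from left to right as drawn, each of the two reactions is a 1,3-dipolar cycloaddition of a carbonyl oxide to an alkene.

The phenyl member and the isopropyl member start from the same carbonyl oxide on the left-hand side, and the same atoms change their bonds in both. In that carbonyl oxide, the methylene carbon C8 is double-bonded to the middle oxygen O1, which bears a positive formal charge, and O1 is joined to the terminal oxygen O7, which bears a negative one. Beside it stands an alkene whose double bond joins the substituted carbon C5 to the methylene carbon C9. The right-hand side of each reaction is a single molecule without formal charges, a five-membered ring running through C5, O7, O1, C8 and C9. Two bonds form: C8-C9 joins the two methylene carbons, and O7-C5 joins the terminal oxygen to the substituted carbon. C8-O1 drops to a single bond, and C9-C5 drops to a single bond. The one changed group is the phenyl group of the phenyl member, which is an isopropyl group in the isopropyl member. On each side of the reaction, it sits directly on C5, an atom whose bonds change.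

The structures of reactants and products were optimised once, at B3LYP-D3(BJ)/def2-SVP, and their harmonic frequencies come from that level too; either member's reaction energy is a difference between the separate, relaxed molecules of the two sides: right-hand side less left-hand side; the reaction energies compared come from the single level B3LYP-D3(BJ)/def2-SVP, for the gas phase; reaction energies are ranked with their signs, the more negative being the lower, and not ranked at 1.0 kcal/mol or less apart; the conditions behind a free energy are an ideal gas at 1 atm for each molecule, and 298.15 K; two molecules end as one in both reactions: translation and rotation are given up for vibration, a loss of entropy that the free energy counts and the electronic energy does not.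

In electronic energy the phenyl member shows a reaction energy of -67.8 kcal/mol, the isopropyl member one of -70.2 kcal/mol; the isopropyl member's reaction energy is the lower of the two, by 2.4 kcal/mol.

The phenyl member's reaction energy in free energy amounts to -50.1 kcal/mol, the isopropyl member's to -51.5 kcal/mol; the difference comes to 1.4 kcal/mol, and the lower value belongs to the isopropyl member.

The isopropyl member's reaction energy less the phenyl member's equals the energy of an exchange on paper, in which the isopropyl member's reaction runs forwards and the phenyl member's backwards.

As the kind of energy changes, the phenyl member's reaction energy shifts by +17.7 kcal/mol, the isopropyl member's by +18.7 kcal/mol; the difference reads -2.4 kcal/mol in electronic energy and -1.4 kcal/mol in free energy and so changes by 1.0 kcal/mol.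

From 175 reactions of this class 196 pairs were formed and counted: 0.4 kcal/mol is the median size of a difference's change, 17.9 kcal/mol that of a reaction energy's shift; in eight pairs out of ten the change is 0.8 kcal/mol or less; of 136 pairs with a lower member in electronic energy, that member is still the lower in free energy in 121, the other one in none, and the call is too close in 15; this pair is one of the pairs counted for the class.

In the case of one more pair from this class, no correction is applied: the difference in electronic energy is taken over in free energy, and eight times out of ten that misses by 0.8 kcal/mol or less; the ranking is kept in 121 of 136 ranked pairs; one reaction energy alone shifts by 17.9 kcal/mol in the median, at least double the 0.4 kcal/mol of a difference; the counts compare one setting with the other and give no verdict on the harmonic treatment.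

Held against that rule, this pair's difference changes by 1.0 kcal/mol, outside the rule's 0.8 kcal/mol; in electronic energy as in free energy, the lower reaction energy belongs to the isopropyl member.

How often such an estimate holds was counted on some computed cases of the class; for further cases it may hold less often.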